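`C[Se@@:8](=[O:3])[CH2:9]/[CH:5]=[CH:6]/c1ccoc1`

Reading this as someone who makes molecules, I start with the neighbours of the reacting atoms. Se8 carries a methyl group and the oxygen O3, and its third bond goes to the methylene carbon C9. C9 sits next to C5, C5 is double-bonded to C6, and C6 carries a furan ring, joined through a ring carbon. So the selenium and the furan ring are linked by a three-carbon allyl chain. The reaction as drawn is `C[Se@@:8](=[O:3])[CH2:9]/[CH:5]=[CH:6]/c1ccoc1>>C[Se:8][O:3][C@@H:6](c1ccoc1)[CH:5]=[CH2:9]`.

As drawn, from left to right, this step is a [2,3]-sigmatropic rearrangement of an allylic sulfoxide or selenoxide (the Mislow-Evans type).

On the right, O3 sits on C6 beside the furan ring, Se8 holds the methyl group and O3, and C9 is the end of a vinyl group on C6. The stereocentre is drawn on Se8 in the reactant and on C6 in the product. C6-O3 forms and C9-Se8 breaks. In the drawing, C5-C9 rises to a double bond, C6-C5 drops to a single bond, and Se8-O3 drops to a single bond. At the transition state the reacting atoms form a ring of five atoms.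

For the numbers, the level is B3LYP-D3(BJ)/def2-SVP in the gas phase and the energies are given in electronic energy, unless something else is named; a barrier is counted from the minimum at the reactant end of the path. For the bonds, charges are IAO charges and bond orders are Wiberg bond orders in the IAO basis.

The pairs of atoms to watch are C6 with O3, which must end up bonded, and C9 with Se8, which must come apart. At 1% of the stretch of the path in which the bonds change the electronic energy at B3LYP-D3(BJ)/def2-SVP in the gas phase is 2.9 kcal/mol above the minimum at the reactant end of the path, with C6-O3 at 2.69 Å (bond order 0.06), C9-Se8 at 2.11 Å (0.72).

How high is the barrier for this step? The calculation finds a barrier in electronic energy above the minimum at the reactant end of the path at B3LYP-D3(BJ)/def2-SVP in the gas phase that comes to 8.5 kcal/mol. Beside it stands a barrier in electronic energy above the minimum at the reactant end of the path at ωB97M-V/def2-TZVP//B3LYP-D3(BJ)/def2-SVP in the gas phase that comes to 16.5 kcal/mol.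

Where on the way does the transition state lie? The transition state lies at 54% of the stretch of the path in which the bonds change.

How far have the bond changes come at that point? Judged by how far the bond changes have come at the transition state, 44% on average (under 40% early, over 60% late), the transition state is central; the per cent of the stretch says where it lies on the way, which is another measure.

The path runs in one stage.

Now back to the furan-bearing carbon C6 with O3, and to Se8 with its old partner C9. At 99% of the stretch of the path in which the bonds change the electronic energy at B3LYP-D3(BJ)/def2-SVP in the gas phase is 4.6 kcal/mol below the minimum at the reactant end of the path, with C6-O3 at 1.48 Å (bond order 0.88), C9-Se8 at 3.04 Å (0.04). The point at 99% of that stretch is not the path's end: its energy stands 7.3 kcal/mol above the minimum at the product end of the path. The step as a whole comes with a -11.9 kcal/mol reaction energy in electronic energy between the minima at the two ends of the path at B3LYP-D3(BJ)/def2-SVP in the gas phase.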